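Bonds to make and break, read from `C[SiH:1](C)[CH2:9][C:4](C1OCCO1)=[O:2]>>C[SiH:1](C)[O:2][C:4](C1OCCO1)=[CH2:9]`: Si1-O2 forms and Si1-C9 breaks. Among the same atoms, C9-C4 rises to a double bond and C4-O2 drops to a single bond. The step drawn here, read from left to right, is a 1,3-shift of a silyl group from carbon to oxygen.

The list for this step: one bond formed, one broken, two that change order, all four among Si1, C9, C4 and O2.

Start with the left side, `C[SiH:1](C)[CH2:9][C:4](=[O:2])C1OCCO1`. It is a neutral ketone: C4 is the carbonyl carbon, O2 is its oxygen, and O2 has no other neighbour. C9 is a methylene carbon with two hydrogens, and it links C4 to silicon. Si1 carries two methyl groups and one hydrogen, and C9 is its fourth neighbour. The third substituent on C4 is a dioxolane ring, attached through a ring carbon. That ring is five-membered, with two oxygens and three carbons. The carbon that joins it to the ketone stands between the two ring oxygens and bears one hydrogen.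

Now the right side, `[CH2:9]=[C:4]([O:2][SiH:1](C)C)C1OCCO1`. It is a neutral silyl enol ether. O2 has two neighbours here, Si1 and C4. C9 is a terminal methylene with the same two hydrogens, double-bonded to C4. C4 keeps its three neighbours: C9, O2 and the dioxolane carbon. Si1 keeps its two methyl groups and its hydrogen, with O2 as fourth neighbour in place of C9.

In the reactant, C9 and O2 are both bonded to C4, so Si1 goes from one end of the three-atom chain C9, C4, O2 to the other end. The dimethylsilyl group travels as a unit. One molecule goes in and one comes out, with the same atoms on both sides. No bond of the dioxolane ring is among the four that change, and the ring is drawn alike on both sides.

Inventory of the reacting atoms, for later: two methyl groups and a hydrogen on Si1, the dioxolane carbon on C4, two hydrogens on C9, and nothing beyond the reacting atoms on O2.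

How far a bond has come means the share that it has made of its change in Wiberg bond order between the path's two ends; energies are electronic, at B3LYP-D3(BJ)/def2-SVP, in the gas phase, counted from the minimum at the reactant end of the path. 33.0 kcal/mol up to the saddle point, -10.7 kcal/mol from end to end of the path. The saddle point in numbers: Si1-O2 2.00 Å (bond order 0.40) and Si1-C9 2.28 Å (bond order 0.37). 54%: so far, on the mean, the two forming and breaking bonds have come at the saddle point; over 136 steps of the class, computed alike, the median is 54%, and the middle eight tenths run from 52% to 55%: this step lies at that median. Halved at the median of their reaction energies, -7.9 kcal/mol, these steps show a median of 53% at the saddle points of the more downhill half and of 54% in the other half: within a point of each other: in this class the two halves do not part; this step is of the more downhill half. Three classes computed alike, in the order of their median reaction energies, each with that median and with the median of how far the bonds have come at its saddle points: 69 steps of the kind a 1,3-dipolar cycloaddition of a nitrile ylide to an alkyne: -89.7 kcal/mol, 17%; 103 steps of the kind a Wolff rearrangement: -23.2 kcal/mol, 40%; this step's own class, 136 steps: -7.9 kcal/mol, 54%. A next step of this step's class has 2 points to allow for around the class's median: eight of ten or more of its steps keep within that. At the more reliable ωB97M-V/def2-TZVP the median reaction energy for the Wolff rearrangement would be about -33 kcal/mol in place of -23.2 kcal/mol.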